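You start with the groups next to the reacting atoms in `O=C[C:6]([O:2][CH:8]=O)=[CH2:9]>>O=C[C:6](=[O:2])[CH2:9][CH:8]=O`: C6 bears an aldehyde group, and C8 is a formyl carbon with its own carbonyl oxygen. What changes in this step is this: a carbon-carbon bond forms, a carbon-oxygen bond breaks, a carbon-oxygen single bond becomes a double bond and a carbon-carbon double bond becomes a single bond; the class of this step holds steps that start from one molecule, taken from a public data set and computed anew, that share one pattern of such changes with it. For the class it counts which bonds change and which of them share an atom, nothing else in the molecule; no member has more than 10 non-hydrogen atoms. What is the reactant, `[CH2:9]=[C:6](C=O)[O:2][CH:8]=O`? It is the formate ester of an enol: O2 links the formyl carbon C8 to C6, and C6 is the inner carbon of a carbon-carbon double bond whose outer end is the methylene carbon C9. C6 has three neighbours: the aldehyde group, O2 and C9. In the reactant, the path from C8 to C9 runs through O2 and C6. Which bonds change? C8-C9 forms, joining the formyl carbon to the methylene end. C8-O2 breaks. C6-O2 rises to a double bond, and C6-C9 drops to a single bond. What shape do the reacting atoms take on the way? At the saddle point, C6, O2, C8 and C9 form a ring of four atoms. And what is new in the product, `O=[CH:8][CH2:9][C:6](=[O:2])C=O`? C6 is now a ketone carbon between the aldehyde group and C9, and C9 bears the formyl carbon C8, which gives a four-carbon chain with an aldehyde group at each end. On geometries from B3LYP-D3(BJ)/def2-SVP throughout: electronic energies in the gas phase, with barriers from the minimum at the reactant end of the path. This step's barrier reads 47.2 kcal/mol at B3LYP/def2-SVP and 46.8 kcal/mol at B3LYP-D3(BJ)/def2-SVP, a move by -0.4 kcal/mol. That move has a median of -0.6 kcal/mol in its class (82 steps computed alike) and runs from -1.8 kcal/mol to -0.1 kcal/mol in eight of ten: this step lies inside that span. The class's median move, -0.6 kcal/mol, is smaller than the allowance, so it is the allowance that counts; for a next step of this class computed alike, add the class's median to its barrier at B3LYP/def2-SVP and allow 1.2 kcal/mol either way for the barrier at B3LYP-D3(BJ)/def2-SVP: eight of ten or more of the counted steps lay inside. With nothing added this step's barriers at B3LYP/def2-SVP and at B3LYP-D3(BJ)/def2-SVP lie 0.4 kcal/mol apart; with the median added the sum reads 46.6 kcal/mol and misses by 0.2 kcal/mol: within the allowance. This step is one of the 82 steps counted.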